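`C[C:9]#[N+:4][O-:1].CC(=O)/[CH:8]=[CH:3]/Cl>>CC(=O)[C@H:8]1[O:1][N:4]=[C:9](C)[C@@H:3]1Cl`

`C[C:9]#[N+:4][O-:1].CC(=O)/[CH:8]=[CH:3]/C(F)(F)F>>CC(=O)[C@@H:8]1[O:1][N:4]=[C:9](C)[C@H:3]1C(F)(F)F`

The pair shown is made of two reactions of a single class: from left to right as drawn, a 1,3-dipolar cycloaddition of a nitrile oxide to an alkene each time.

Both reactions start from the same nitrile oxide, with a methyl group on C9, and in both the alkene carries an acetyl group on C8. The left-hand side of each reaction is two separate molecules, the nitrile oxide and the alkene. The right-hand side is one molecule built around a five-membered ring of O1, N4, C9, C3 and C8. Two bonds appear there that the left-hand side lacks: C9-C3 forms, joining the carbon of the nitrile oxide to the alkene carbon C3, and O1-C8 forms, joining its oxygen to the alkene carbon C8. C3-C8 drops to a single bond, and C9-N4 drops from a triple to a double bond. No bond between the labelled atoms is gone altogether, but the plus charge on N4 and the minus charge on O1 are absent from the right-hand side. The one group changed stands on C3: a chlorine atom in the chloro member, a trifluoromethyl group in the trifluoromethyl member. On each side of both reactions, that group sits directly on C3, an atom whose bonds change.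

Both reaction energies are defined alike: the difference between the separate, relaxed molecules of the two sides, with the left-hand side subtracted; reaction energies are ranked with their signs, the more negative being the lower, and not ranked at 1.0 kcal/mol or less apart; the four numbers rest on the structures optimised at B3LYP-D3(BJ)/def2-SVP, on which the harmonic frequencies are computed at the same level; the reaction energies compared come from the single level B3LYP-D3(BJ)/def2-SVP, for the gas phase; each free energy is that of ideal gases at 1 atm and 298.15 K; two molecules end as one in both reactions: translation and rotation are given up for vibration, a loss of entropy that the free energy counts and the electronic energy does not.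

In electronic energy, -40.8 kcal/mol is computed as the reaction energy of the chloro member, -44.1 kcal/mol as that of the trifluoromethyl member: the trifluoromethyl member is lower in reaction energy by 3.3 kcal/mol.

The reaction energies in free energy are -24.5 kcal/mol (the chloro member) and -27.7 kcal/mol (the trifluoromethyl member), so that the trifluoromethyl member lies 3.2 kcal/mol lower.

On paper, the trifluoromethyl member's reaction forwards and the chloro member's backwards add up to an exchange, whose energy is the trifluoromethyl member's reaction energy less the chloro member's.

The chloro member's reaction energy shifts by +16.3 kcal/mol between electronic energy and free energy; the trifluoromethyl member's shifts by +16.4 kcal/mol: the difference goes from -3.3 kcal/mol to -3.2 kcal/mol, a change of 0.1 kcal/mol.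

For 865 pairs from 961 reactions of the class, the median shift of a reaction energy is 17.2 kcal/mol in size, the median change of a difference 0.5 kcal/mol; eight in ten differences change by 1.0 kcal/mol or less; ranking is possible in electronic energy for 624 pairs: in free energy the ranking comes out the same in 553, opposite in none, too close to call in 71; that count includes this pair.

On a further pair from this class, carry the difference in electronic energy over unchanged; eight times out of ten the difference in free energy lies within 1.0 kcal/mol of that; in 553 of the 624 ranked pairs the lower member stays the same; for a single reaction energy the median shift is 17.2 kcal/mol, two times the difference's 0.5 kcal/mol or more; the accuracy of the harmonic treatment is not what these counts test.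

For this pair the rule is off by 0.1 kcal/mol, a miss within the 1.0 kcal/mol that covers eight pairs in ten; in electronic energy as in free energy, the lower reaction energy belongs to the trifluoromethyl member.

How often such an estimate holds was counted on some computed cases of the class; for further cases it may hold less often.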